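The question is how high the barrier of this step stands, and which number that word names. The step as drawn is `Fc1c(F)c(F)c(/[CH:7]=[CH:3]\[CH2:2][O:5][C:8](C(F)(F)F)=[NH:4])c(F)c1F>>Fc1c(F)c(F)c([C@H:7]([NH:4][C:8](C(F)(F)F)=[O:5])[CH:3]=[CH2:2])c(F)c1F`. C8 bears the trifluoromethyl group and stands between N4 and O5, C7 bears the pentafluorophenyl ring, and C2 is a methylene bonded to O5. N4-C7 forms and O5-C2 breaks. C8-O5 rises to a double bond and C2-C3 rises to a double bond. N4-C8 drops to a single bond and C3-C7 drops to a single bond. As drawn, from left to right, this step is a [3,3]-sigmatropic rearrangement of an allylic imidate to an amide (the Overman type).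

The forecaster reasoned that the trifluoromethyl group would make N4 less nucleophilic and would slightly raise the barrier. It reasoned that the electron-poor ring on C7 would help the forming N4-C7 bond. The forecaster thought that the cis alkene would leave some cost in the chair. The forecaster reasoned that turning the imidate into an amide would be strongly favourable. It reasoned that the new carbon-oxygen double bond should be worth much more than the carbon-nitrogen double bond plus an ether-type linkage. It argued that the lost conjugation of the alkene with the ring would offset part of that.

The saddle point is a chair: the reacting atoms form a ring of six atoms. The level is ωB97M-V/def2-TZVP//B3LYP-D3(BJ)/def2-SVP in the gas phase and the energies are given in electronic energy, unless something else is named; a barrier is counted from the reactant at its lowest located minimum. The climb to the saddle point comes out as a barrier of 41.4 kcal/mol in electronic energy above the reactant at its lowest located minimum at ωB97M-V/def2-TZVP//B3LYP-D3(BJ)/def2-SVP in the gas phase. The blind forecast of 27.0 kcal/mol for the barrier in electronic energy above the reactant at its lowest located minimum at ωB97M-V/def2-TZVP//B3LYP-D3(BJ)/def2-SVP in the gas phase came out 14.4 kcal/mol too low.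

The bare electronic energy is only the first of several kinds. The zero-point correction gives a barrier of 39.8 kcal/mol in electronic energy with zero-point energy above the reactant at its lowest located minimum at ωB97M-V/def2-TZVP//B3LYP-D3(BJ)/def2-SVP in the gas phase. Enthalpy is next, with a barrier of 39.4 kcal/mol in enthalpy above the reactant at its lowest located minimum at ωB97M-V/def2-TZVP//B3LYP-D3(BJ)/def2-SVP in the gas phase.

The free energy of activation is the difference in Gibbs free energy between the transition state and the reactant, at a stated temperature and standard state. The harmonic treatment yields a barrier of 42.1 kcal/mol in free energy (harmonic, 1 atm) above the reactant at its lowest located minimum at ωB97M-V/def2-TZVP//B3LYP-D3(BJ)/def2-SVP in the gas phase. Going from electronic energy to free energy (harmonic, 1 atm) at B3LYP-D3(BJ)/def2-SVP in the gas phase moves the barrier, counted from the reactant at its lowest located minimum, by 0.7 kcal/mol, which counts as about the same. Treating the low modes after Grimme yields a barrier of 41.1 kcal/mol in free energy (low modes after Grimme, 1 atm) above the reactant at its lowest located minimum at ωB97M-V/def2-TZVP//B3LYP-D3(BJ)/def2-SVP in the gas phase. The last setting is the standard state, where the harmonic treatment gives a barrier of 42.1 kcal/mol in free energy (harmonic, 1 M) above the reactant at its lowest located minimum at ωB97M-V/def2-TZVP//B3LYP-D3(BJ)/def2-SVP in the gas phase. The low-mode treatment gives a barrier of 41.1 kcal/mol in free energy (low modes after Grimme, 1 M) above the reactant at its lowest located minimum at ωB97M-V/def2-TZVP//B3LYP-D3(BJ)/def2-SVP in the gas phase.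

Now the reaction energy. The path ends with a -19.9 kcal/mol reaction energy in electronic energy between the minima at the two ends of the path at ωB97M-V/def2-TZVP//B3LYP-D3(BJ)/def2-SVP in the gas phase. The same minima also show a -20.3 kcal/mol reaction energy in electronic energy between the minima at the two ends of the path at B3LYP-D3(BJ)/def2-SVP in the gas phase. The two sides have a -13.3 kcal/mol reaction energy in electronic energy between the separate, relaxed molecules of the two sides at ωB97M-V/def2-TZVP//B3LYP-D3(BJ)/def2-SVP in the gas phase. The blind forecast of -16.0 kcal/mol for the reaction energy in electronic energy between the separate, relaxed molecules of the two sides at ωB97M-V/def2-TZVP//B3LYP-D3(BJ)/def2-SVP in the gas phase came out 2.7 kcal/mol too low.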